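The problem as it is set: for `N#[C:2][NH:1][CH2:7][CH:3]=O>>[NH:1]=[CH2:7].N#[C:2][CH:3]=O`, how high is the barrier above the reactant, and what kind of transition state is it in position? The answer is wanted in the following convention. Bond orders (Wiberg, IAO basis) and IAO charges are ours, at B3LYP-D3(BJ)/def2-SVP on the geometries of the RGD1 data set. The saddle point and the energies are that set's own: electronic energies at B3LYP-D3/TZVP in the gas phase, each side as the set optimised it, each molecule on its own. The set assigned the saddle point to this reaction with a trained classifier, and it reports no path followed from it at a DFT level.

I read the structures. In the reactant N1 carries the cyano carbon C2 and the methylene carbon C7, and C7 carries the aldehyde carbon C3. The products are `[CH2:7]=[NH:1]` and `N#[C:2][CH:3]=O`. So C3-C2 forms, C7-C3 breaks and N1-C2 breaks. C7-N1 rises to a double bond. The four reacting atoms N1, C7, C3 and C2 make a ring of four at the saddle point. That much I commit to.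

What would one expect from this? The forecaster reasoned that the orbitals of the changing bonds could not all overlap in phase within so small a ring, so the barrier should be very high. It reasoned that C2 and C3 are both electrophilic, so that joining them should bring no strong drive. The forecaster thought the lone pair on N1 would feed the new pi bond, so that C7-C3 should be stretched well past a single bond. It expected C3-C2 to be long and only partly formed.

Now the geometry. At the saddle point the calculation gives 1.75 Å for C3-C2 and 1.76 Å for C7-C3 and 1.88 Å for N1-C2 at the transition state. On the forming bond: the forecast of 2.05 Å for C3-C2 came out 0.30 Å too long. On the breaking carbon-carbon bond: the forecast of 2.15 Å for C7-C3 came out 0.39 Å too long.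

How far has each bond come? On the shares of change: C3-C2 has made 60% of its change in bond order, and C7-C3 has made 36% of its change in bond order. For the third bond, N1-C2 has made 62% of its change in bond order. On average the three forming and breaking bonds stand at 53% of their change in bond order. This is a central transition state.

Now the height. The calculation gives a barrier above the reactant that comes to 96.0 kcal/mol. On this energy: the blind forecast of 65.0 kcal/mol for the barrier came out 31.0 kcal/mol too low. For the two sides the calculation gives a reaction energy that comes to 26.8 kcal/mol. The way back has a reverse barrier of 69.3 kcal/mol above the separate products.

In short: a barrier of 96.0 kcal/mol above the reactant at B3LYP-D3/TZVP; a central transition state.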